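`COc1ccccc1C[CH:8]=[O+:1][BH3-:7]`

The bonds at stake are H7-C8, to be made, and B7-H7, to be broken, in `COc1ccccc1C[CH:8]=[O+:1][BH3-:7]>>COc1ccccc1C[CH2:8][O:1][BH2:7]`. The step drawn here, read from left to right, is a hydride shift from boron to carbon in the Lewis adduct of a borane and a carbonyl compound. The carbonyl compound here is an aldehyde: C8 carries one hydrogen and a methylene group, and that methylene joins it to a benzene ring. The ring bears a methoxy group on the carbon next to the one holding the methylene. In the reactant, O1 is doubly bonded to C8 and singly bonded to B7, with a formal plus charge on O1 and a formal minus charge on B7. Boron holds three hydrogens, H7 among them. In the step, H7 passes from B7 to C8. C8-O1 drops to a single bond. In the product, C8 is a methylene carbon with two hydrogens, standing between O1 and the benzylic methylene. O1 carries no formal charge and has two single bonds, one to C8 and one to B7. B7 also carries no formal charge and keeps two hydrogens. The barriers told here are electronic energies, all at B3LYP-D3(BJ)/def2-SVP; every structure stays as optimised in the gas phase; a solvent model changes the energy alone; barriers are heights above the reactant at its lowest located minimum. This step's barrier is 16.0 kcal/mol in the gas phase and 18.9 kcal/mol in a conductor-like polarizable continuum model of acetonitrile; that makes a shift of +2.9 kcal/mol. Taking the 257 counted steps of the class together, the median of the shifts is +2.8 kcal/mol, and +2.0 kcal/mol to +3.4 kcal/mol is the span of eight in ten; this step belongs to those counted and lies within that span. When a further step of the class is taken up, the barrier in the conductor-like model of acetonitrile is estimated as the one in the gas phase plus 2.8 kcal/mol; the margin on that is 0.8 kcal/mol, the farthest that the span runs from its median; the margin is as wide as the shift scatters in the class and says nothing of a model's accuracy. For the step at hand, 16.0 kcal/mol plus 2.8 kcal/mol gives 18.8 kcal/mol; the barrier computed in the conductor-like model of acetonitrile is 18.9 kcal/mol, so that 0.1 kcal/mol lies between the two, inside the margin; the barrier in the gas phase, left as it is, lies 2.9 kcal/mol from the value computed in the conductor-like model of acetonitrile.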